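Let us put on the board what the forecaster could see, and what not. It had the reactant `[H]/N=[CH:8]\[C:7](N)(N)[CH:6]=[C:5]=O`, the product `[H]/N=[CH:8]\[C:5](=O)[CH:6]=[C:7](N)N`, the list of bonds that change, and the kind of calculation that was to answer. It saw no number.

We read the drawings ourselves. In the reactant C7 carries two amino groups, the iminomethyl carbon C8, and C6. C6 is doubly bonded to C5, and C5 is doubly bonded to oxygen. In the product C8 sits on C5, which is now a ketone carbon, and the two amino groups stand on an alkene carbon. So C7-C8 breaks and C5-C8 forms. C5-C6 drops to a single bond, and C7-C6 rises to a double bond. The four carbons C5, C6, C7 and C8 make up the ring of reacting atoms at the saddle point.

Now the forecast. The forecaster reasoned that the two amino nitrogens would take up the positive character developing at C7 as its bond to C8 stretches. It thought that this should make the cleavage cheap. The forecaster pictured C5 as the electrophilic site, so that C8 could begin to bond there while partly attached to C7. The forecaster argued that the imine would let the migrating group carry some negative charge during the transfer. It expected the product to gain conjugation from the diamino alkene through the ketone to the imine, so the step should release much energy. From that release the forecaster concluded that the transition state would be early, with the breaking bond stretched only somewhat and the forming bond long. On the barrier the forecaster judged that the four-membered array would be awkward, but that the push-pull polarization should bring the cost down.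

Then what the calculation gives, geometry before energy. The saddle point shows 2.13 Å for C7-C8 and 2.06 Å for C5-C8 at the transition state. For the electronic side we need a convention: bond orders are Wiberg bond orders in the IAO basis and charges are IAO charges, at B3LYP-D3(BJ)/def2-SVP on the data set's geometries. On the breaking bond, C7-C8 has made 64% of its change in bond order at the transition state. On the forming bond, C5-C8 has made 37% of its change in bond order. Averaged over the pair, the two forming and breaking bonds have made 50% of their change in bond order on average. For the two bonds of the chain the calculation gives a bond order of 1.56 for C5-C6 and a bond order of 1.02 for C7-C6. The charges it gives there are 0.31 e on C7, 0.36 e on C5 and -0.14 e on C8.

Now we need energies, and a word on how they are meant: what follows is electronic energy at B3LYP-D3/TZVP in the gas phase wherever nothing else is named, with each barrier counted from the reactant as the data set optimised it on its own. Bond orders and charges are ours, at B3LYP-D3(BJ)/def2-SVP on the geometries of the RGD1 data set; the energies are that set's own, at B3LYP-D3/TZVP; the set assigned the saddle point to this reaction with a trained classifier, and it reports no path followed from it at a DFT level. The data set lists this step in the opposite direction: the side told here as the reactant is the one that it lists as the product, and the barrier told here is counted from the data set's own energies of the saddle point and of that side.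

For the climb the calculation gives a 40.4 kcal/mol barrier in electronic energy at B3LYP-D3/TZVP in the gas phase (above the reactant as the data set optimised it on its own). Between the two sides it gives a reaction energy in electronic energy at B3LYP-D3/TZVP in the gas phase (between the molecules of the two sides, each as the data set optimised it on its own) that comes to -31.5 kcal/mol. For the way back it gives a 71.9 kcal/mol reverse barrier in electronic energy at B3LYP-D3/TZVP in the gas phase (above the product as the data set optimised it on its own).

We go through the items one by one. On the barrier: the blind forecast of 29.0 kcal/mol for the barrier in electronic energy at B3LYP-D3/TZVP in the gas phase (above the reactant as the data set optimised it on its own) was 11.4 kcal/mol too low. On the place of the transition state: the blind forecast that the transition state would be early does not hold: the transition state is central. On the breaking bond: the blind forecast of 1.92 Å for C7-C8 at the transition state was 0.21 Å too short. On the forming bond: the forecast of 2.20 Å for C5-C8 was 0.14 Å too long, which counts as a hit.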